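A: Look at the groups around the reacting atoms in `C([CH:9]=[CH2:3])N(C(=O)c1nn[nH]n1)c1c(O)c(C(=O)C)cc(Cl)[c:6]1>>C1[CH:9][CH2:3][c:6]2c(N1C(=O)c1nn[nH]n1)c(O)c(C(C)=O)cc2Cl`. On the left, C6 is the radical carbon of the aryl ring, with no hydrogen on it. It stands between the carbon bearing chlorine and the carbon bearing the amide nitrogen. That nitrogen carries the allyl group and a carbonyl joined to the tetrazole ring. C9 is the inner alkene carbon of the allyl group, and C3 is its terminal methylene.

B: Which bonds change?

A: C3-C6 forms, and C3-C9 becomes a single bond. On the right, C9 carries the radical.

A: The step is a closure of a six-membered ring by an aryl radical on an allyl group.

B: What would one expect from the structures alone?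

A: The forecaster reasoned that an aryl radical should be very reactive. The forecaster argued that a strong carbon-carbon bond gained at the cost of an alkene pi bond would release much energy, so intrinsic barriers should be small. It expected an early transition state with a long forming bond. The forecaster thought the short tether would keep the radical from reaching C3 easily. It expected a barrier somewhat above that of an intermolecular addition.

B: How far apart are C3 and C6 at the saddle?

A: The optimised structure shows C3-C6 of length 2.38 Å at the saddle. The forecast of 2.30 Å for C3-C6 came out 0.08 Å too short.

B: And the alkene bond?

A: C3-C9 comes out with a C3-C9 distance of 1.32 Å at the start of the path, a C3-C9 distance of 1.34 Å in the transition state and a C3-C9 distance of 1.49 Å at the path's end.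

B: How high is the barrier?

A: Gas-phase electronic energy is meant, counted from the reactant-side minimum. Both geometries and energies come from a neural network potential, OrbMol v2. The computation gives a 2.1 kcal/mol barrier. The blind guess of 8.0 kcal/mol for the barrier turned out 5.9 kcal/mol too high. The path started from a single initial conformer.

B: Where does the step come out?

A: The closed ring shows a C3-C6 length of 1.51 Å at the product end. The step comes to a reaction energy of -41.5 kcal/mol, from one end of the path to the other. The potential mimics ωB97M-V/def2-TZVPD.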